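`C[Si](C)(C)C[C:2](=O)[O:1]/[CH:9]=[CH:4]\[CH:6]=[N:3]\C>>C[Si](C)(C)C[C:2](=O)[N:3](C)/[CH:6]=[CH:4]\[CH:9]=[O:1]`

`C/[N:3]=[CH:6]/[CH:4]=[CH:9]\[O:1][C:2](=O)c1ccc(C#N)cc1>>C[N:3](/[CH:6]=[CH:4]\[CH:9]=[O:1])[C:2](=O)c1ccc(C#N)cc1`

The two reactions drawn here belong to one class: read from left to right, each is a 1,5-shift of an acyl group from oxygen to nitrogen.

The (trimethylsilyl)methyl member and the 4-cyanophenyl member share one unbranched backbone of five atoms: O1, C9, C4, C6 and N3. O1 is the enol oxygen on C9, a double bond joins C9 to C4, a single bond joins C4 to C6, and C6 carries a double bond to the imine nitrogen N3, which bears a methyl group. Each of the three backbone carbons carries one hydrogen. O1 also bears the acyl carbon C2, which has its own carbonyl oxygen. Each reactant is an enol ester that carries an imine at the other end of its chain.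

In both reactions the new bond N3-C2 forms and O1-C2 breaks. Along the backbone, C6-C4 rises to a double bond and C9-O1 rises to a double bond, while N3-C6 drops to a single bond and C4-C9 drops to a single bond.

The one group that is changed sits on C2 itself, the atom that gains one bond and loses another. In the (trimethylsilyl)methyl member it is a methylene carbon bound to C2 and carrying a silicon atom with three methyl groups. In the 4-cyanophenyl member it is a benzene ring bound to C2 through one ring carbon, with a cyano group on the ring carbon opposite. Each product is a tertiary amide at N3 whose chain ends in an aldehyde at C9.

The numbers compared are electronic energies at B3LYP-D3(BJ)/def2-SVP; both members' barriers are counted from the reactant at its lowest located minimum; the energies in both media rest on the geometries optimised in the gas phase; a gap is called only where it is larger than 1.0 kcal/mol. The barriers in the gas phase are 13.7 kcal/mol for the (trimethylsilyl)methyl member and 11.4 kcal/mol for the 4-cyanophenyl member, a gap of 2.3 kcal/mol with the 4-cyanophenyl member as the lower. In a conductor-like polarizable continuum model of acetonitrile the barrier is 12.6 kcal/mol for the (trimethylsilyl)methyl member and 8.8 kcal/mol for the 4-cyanophenyl member; the gap is 3.8 kcal/mol, and the lower barrier is the 4-cyanophenyl member's. Set against the gas phase, the conductor-like model of acetonitrile moves the (trimethylsilyl)methyl member's barrier by -1.1 kcal/mol and the 4-cyanophenyl member's by -2.6 kcal/mol; with its sign, as the 4-cyanophenyl member's barrier less the (trimethylsilyl)methyl member's, the gap reads -2.3 kcal/mol and then -3.8 kcal/mol: a move of 1.5 kcal/mol. Over 151 counted pairs, made of 137 reactions of this class, the sizes of the moves have these medians: 1.1 kcal/mol for a barrier, 0.7 kcal/mol for a gap; for eight of ten gaps the move is 1.5 kcal/mol or less; the order that is called in the gas phase, in 92 pairs, stands in the conductor-like model of acetonitrile in 83, is turned round in none and is too close to call in 9; the class's count takes in this pair too. As for a further pair of this class, the gap in the conductor-like model of acetonitrile is usually found within 1.5 kcal/mol of the gap in the gas phase; a single barrier moves further, though by less than twice as much: 1.1 kcal/mol in the median against 0.7 kcal/mol; how true the continuum model is lies outside these numbers. Here the gap moves by 1.5 kcal/mol, which is within the allowance of 1.5 kcal/mol; the pair's order holds: the 4-cyanophenyl member has the lower barrier in the gas phase and in the conductor-like model of acetonitrile.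

How often such an estimate holds was counted on some computed cases of the class; for further cases it may hold less often.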